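Study notes on one rearrangement, drawn with its labels: `[H]/[N:6]=[C:3](\NC)[C:5](C)=[O:9]>>[H]/[N:6]=[C:5](\C)[C:3](NC)=[O:9]`.

The forecaster thought of this as a swap of two heteroatoms between two carbons. Read off the drawing: C3 and C5 stay bonded to each other. In the reactant C3 carries the methylamino group and a double bond to N6, and C5 carries a methyl group and a double bond to O9. In the product N6 sits on C5 beside the methyl group, and O9 sits on C3 beside the methylamino group. N6 keeps its hydrogen in both drawings, the methylamino group stays on C3, and the methyl group stays on C5. So N6-C5 forms, C3-O9 forms, C5-O9 breaks and C3-N6 breaks, all among the same four atoms. No atom outside these four changes a bond.

The forecaster inferred a ring of four atoms at the transition state, with each heteroatom bridging both carbons. It pictured something like a double migration, or a cycloaddition across the carbon-carbon bond that would reverse the other way at once. The forecaster reasoned that a four-centre exchange with no favourable orbital pathway would pay for this in its barrier. It assumed that stabilisation developing in the product would offset some of that cost. The forecaster argued that the geometry of the swap would outweigh any pull of the saddle toward the reactant side. Both carbons should stay roughly equidistant from both heteroatoms, so the saddle should sit near the middle of the path. The forecaster expected N6-C5 and C3-O9 to be long partial bonds at that point, with the nitrogen bond a bit longer because nitrogen is larger.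

Now the calculation. How high is the climb? For reading the energies, unless something else is named, an energy here is an electronic energy at M06-2X/def2-TZVP on geometries from B3LYP-D3(BJ)/def2-SVP in the gas phase, and a barrier is counted from the minimum at the reactant end of the path. The climb to the saddle point comes out as a barrier of 81.3 kcal/mol in electronic energy above the minimum at the reactant end of the path at M06-2X/def2-TZVP//B3LYP-D3(BJ)/def2-SVP in the gas phase. The blind forecast of 47.0 kcal/mol for the barrier in electronic energy above the minimum at the reactant end of the path at M06-2X/def2-TZVP//B3LYP-D3(BJ)/def2-SVP in the gas phase was 34.3 kcal/mol too low. The overall step carries a reaction energy in electronic energy between the minima at the two ends of the path at M06-2X/def2-TZVP//B3LYP-D3(BJ)/def2-SVP in the gas phase that comes to -7.5 kcal/mol.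

What do the forming bonds look like at the saddle point? The optimised structure has N6-C5 measuring 1.39 Å at the transition state, set beside N6-C5 measuring 1.27 Å at the product end of the path. The blind forecast of 1.98 Å for N6-C5 at the transition state was 0.59 Å too long. Turning to the forming carbon-oxygen bond, the same comparison gives C3-O9 measuring 1.36 Å, set beside C3-O9 measuring 1.22 Å at the product end of the path. The blind forecast of 1.92 Å for C3-O9 at the transition state was 0.56 Å too long.

The two breaking bonds come next. The reactant end supplies C5-O9 measuring 1.21 Å at the reactant end of the path and C3-N6 measuring 1.28 Å. The saddle point has C5-O9 measuring 1.76 Å at the transition state and C3-N6 measuring 1.53 Å. The bridging is more lopsided than the roughly equidistant arrangement the forecaster guessed, with O9 clearly closer to C3 than to C5.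

What kind of motion crosses the saddle? The structure there has a single imaginary frequency of 437i cm-1. Of the stretching of the four forming and breaking bonds in the imaginary mode, C5-O9 makes up 83%. The path runs in two stages through a single transition state, with no minimum between them.

How far have the bonds come, and what do the charges do? For both questions, charges are IAO charges and bond orders are Wiberg bond orders in the IAO basis, at B3LYP-D3(BJ)/def2-SVP. For C5 the pair is a charge of 0.37 e on C5 at the reactant end of the path and a charge of 0.24 e on C5 at the transition state. For O9 the pair is a charge of -0.40 e on O9 at the reactant end of the path and a charge of -0.53 e on O9 at the transition state. For C3 the pair is a charge of 0.20 e on C3 at the reactant end of the path and a charge of 0.39 e on C3 at the transition state. For N6 the pair is a charge of -0.52 e on N6 at the reactant end of the path and a charge of -0.40 e on N6 at the transition state.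

The forming pair shows an N6-C5 bond order of 1.14 and a C3-O9 bond order of 1.01. The breaking pair shows a C5-O9 bond order of 0.62 and a C3-N6 bond order of 0.83. N6-C5 stands at 59% of its change in bond order, and C3-O9 stands at 59% of its change in bond order. For the breaking pair, C5-O9 stands at 68% of its change in bond order, and C3-N6 stands at 53% of its change in bond order. The four forming and breaking bonds have made 60% of their change in bond order on average. On where the saddle sits along the path, the blind forecast that the transition state would be central holds: the transition state is central.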